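`C[C:7](=[O:8])[CH:9]=[C:10]=[O:2].C[C:6](c1cccc(C(F)(F)F)c1)=[O:4]>>C[C:7]1=[CH:9][C:10](=[O:2])[O:4][C@:6](C)(c2cccc(C(F)(F)F)c2)[O:8]1`

`FC(F)(F)[C:7]([CH:9]=[C:10]=[O:2])=[O:8].C[C:6](c1cccc(C(F)(F)F)c1)=[O:4]>>C[C@@:6]1(c2cccc(C(F)(F)F)c2)[O:8][C:7](C(F)(F)F)=[CH:9][C:10](=[O:2])[O:4]1`

Taken from left to right as drawn, each of the two reactions is a [4+2] cycloaddition of an alpha-oxoketene with a carbonyl compound to a 1,3-dioxin-4-one.

The methyl member carries a methyl group on C7 where the trifluoromethyl member carries a trifluoromethyl group, and that is the single change between the two. On the left-hand side of each reaction stand two molecules. One is the alpha-oxoketene: C7 is double-bonded to O8 and joined to C9, C9 bears a hydrogen and is double-bonded to C10, and C10 is double-bonded to O2. The other is a ketone, identical in both members, whose carbonyl carbon C6 is double-bonded to O4 and carries a methyl group and a phenyl ring with a trifluoromethyl group in the meta position. On the right-hand side of each reaction stands one molecule with a new six-membered ring of four carbon atoms and two oxygen atoms. This ring runs from C6 through O8, C7, C9, C10 and O4 back to C6. In both members two bonds form, O8-C6 and C10-O4. O8-C7, C9-C10 and C6-O4 each drop to a single bond, and C7-C9 rises to a double bond. The changed group is bonded to C7 on both sides, so it sits on an atom whose bonds change. C7 belongs to neither new bond; its neighbour O8 is one end of O8-C6, and C9 separates C7 from C10, the carbon end of C10-O4.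

A difference of 1.0 kcal/mol or less is too close to call; above that, the lower reaction energy is the more negative or less positive one; at neither level is a structure relaxed again: reactants and products stand as optimised at B3LYP-D3(BJ)/def2-SVP; right-hand side less left-hand side, taken between the separate, relaxed molecules of the two sides: that is either member's reaction energy; what is compared throughout is the electronic reaction energy in the gas phase. At B3LYP-D3(BJ)/def2-SVP the methyl member shows a reaction energy of -29.4 kcal/mol, the trifluoromethyl member one of -25.5 kcal/mol: a difference of 3.9 kcal/mol, and the methyl member lies lower. The methyl member has a reaction energy of -22.1 kcal/mol at B3LYP-D3(BJ)/def2-TZVP, the trifluoromethyl member one of -17.9 kcal/mol: the methyl member is lower in reaction energy by 4.2 kcal/mol. Subtracting the methyl member's reaction energy from the trifluoromethyl member's gives the energy of a formal exchange: the trifluoromethyl member's reaction forwards, the methyl member's backwards. The step from B3LYP-D3(BJ)/def2-SVP to B3LYP-D3(BJ)/def2-TZVP changes the reaction energy of the methyl member by +7.3 kcal/mol and that of the trifluoromethyl member by +7.6 kcal/mol; with its sign, the difference is +3.9 kcal/mol before and +4.2 kcal/mol after the change, 0.3 kcal/mol apart. In this class, where 828 pairs of 470 reactions are counted, one reaction energy shifts by 7.5 kcal/mol and a pair's difference by 0.5 kcal/mol (median sizes); in eight pairs out of ten the difference changes by 1.0 kcal/mol at most; a lower member is named at B3LYP-D3(BJ)/def2-SVP in 555 pairs; at B3LYP-D3(BJ)/def2-TZVP that member stays lower in 506, gives way in none, and the call is too close in 49; this pair is one of the pairs counted for the class. Given a further pair from this class, take the difference as it stands at B3LYP-D3(BJ)/def2-SVP and use that value at B3LYP-D3(BJ)/def2-TZVP: eight pairs out of ten stay within 1.0 kcal/mol; in 506 of the 555 ranked pairs the lower member stays the same; one reaction energy alone shifts by 7.5 kcal/mol in the median, at least double the 0.5 kcal/mol of a difference; the accuracy of either level is not what these counts test. Held against that rule, this pair's difference changes by 0.3 kcal/mol, within the rule's 1.0 kcal/mol; at B3LYP-D3(BJ)/def2-SVP as at B3LYP-D3(BJ)/def2-TZVP, the lower reaction energy belongs to the methyl member.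

How often such an estimate holds was counted on some computed cases of the class; for further cases it may hold less often.

On the same geometries the more reliable ωB97M-V/def2-TZVP gives reaction energies of -29.0 kcal/mol for the methyl member and -25.1 kcal/mol for the trifluoromethyl member.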